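Which number deserves the name barrier for the step `COC(OC)[C:4]#[N+:8][CH-:7]/[C:1](C)=[N:2]/C>>COC(OC)[c:4]1[n:2](C)[c:1](C)[cH:7][n:8]1`, and what does that number depend on? The bond to be made is C4-N2, and the drawing holds no bond that breaks. C4 is triply bonded to N8 in the reactant, and C1 is doubly bonded to N2. C4-N8, C7-C1 and C1-N2 change their computed order along the path. N2 and C1 each carry a methyl group, C4 carries the dimethoxymethyl group, N8 bears the formal positive charge and C7 the formal negative charge. The product holds a five-membered ring. The step drawn here, read from left to right, is a ring closure of a C-imidoyl nitrile ylide to an imidazole.

How high does the path climb on the way to C4-N2? How far does that height move from one kind of energy to the next? And from which point on the path is it counted?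

The level is ωB97M-V/def2-TZVP//B3LYP-D3(BJ)/def2-SVP in the gas phase and the energies are given in electronic energy, unless something else is named; a barrier is counted from the reactant at its lowest located minimum. Starting from the bare electronic energy, the calculation gives a barrier of 2.9 kcal/mol in electronic energy above the reactant at its lowest located minimum at ωB97M-V/def2-TZVP//B3LYP-D3(BJ)/def2-SVP in the gas phase. With zero-point energy the step shows a barrier of 2.6 kcal/mol in electronic energy with zero-point energy above the reactant at its lowest located minimum at ωB97M-V/def2-TZVP//B3LYP-D3(BJ)/def2-SVP in the gas phase. In enthalpy the saddle point comes out with a barrier of 2.2 kcal/mol in enthalpy above the reactant at its lowest located minimum at ωB97M-V/def2-TZVP//B3LYP-D3(BJ)/def2-SVP in the gas phase. Going from electronic energy to enthalpy at B3LYP-D3(BJ)/def2-SVP in the gas phase moves the barrier, counted from the reactant at its lowest located minimum, by 0.7 kcal/mol, which counts as about the same. Free energy is next, and the harmonic treatment of the modes yields a barrier of 3.4 kcal/mol in free energy (harmonic, 1 atm) above the reactant at its lowest located minimum at ωB97M-V/def2-TZVP//B3LYP-D3(BJ)/def2-SVP in the gas phase. Treating the low modes after Grimme yields a barrier of 3.1 kcal/mol in free energy (low modes after Grimme, 1 atm) above the reactant at its lowest located minimum at ωB97M-V/def2-TZVP//B3LYP-D3(BJ)/def2-SVP in the gas phase.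

The standard state is the reference pressure or concentration of each species at which a free energy is quoted. With the standard state changed, the harmonic treatment yields a barrier of 3.4 kcal/mol in free energy (harmonic, 1 M) above the reactant at its lowest located minimum at ωB97M-V/def2-TZVP//B3LYP-D3(BJ)/def2-SVP in the gas phase. The treatment of the low modes then yields a barrier of 3.1 kcal/mol in free energy (low modes after Grimme, 1 M) above the reactant at its lowest located minimum at ωB97M-V/def2-TZVP//B3LYP-D3(BJ)/def2-SVP in the gas phase.

The reactant is one molecule, with no partner to separate from. The minimum at the reactant end of the path is a starting point of its own, and from it the count gives a barrier of 2.9 kcal/mol in electronic energy above the minimum at the reactant end of the path at ωB97M-V/def2-TZVP//B3LYP-D3(BJ)/def2-SVP in the gas phase.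

The step shows a -61.7 kcal/mol reaction energy in electronic energy between the minima at the two ends of the path at B3LYP-D3(BJ)/def2-SVP in the gas phase. The path has a -67.7 kcal/mol reaction energy in electronic energy between the minima at the two ends of the path at ωB97M-V/def2-TZVP//B3LYP-D3(BJ)/def2-SVP in the gas phase.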